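Let us put on the board what the forecaster could see, and what stayed hidden from it. It had the two drawings, `[H]/N=C(\C)[N@H+:7]([C:6]#C)[CH2-:9]` going to `[H]/N=C(\C)[NH:7][CH2:9][C:6]#C`, the list of bonds that change, and the question. It had no geometry, no energy and no charge from any calculation.

We read the drawings ourselves. N7 carries a formal positive charge and four partners: a hydrogen, the imine-bearing carbon with its methyl group, the alkynyl carbon C6, and the methylene carbon C9. C9 carries a formal negative charge. In the product both formal charges are gone, and C9 stands between N7 and C6. Two bonds are involved. C9-C6 forms. N7-C6 breaks. C9, N7 and C6 are the three reacting atoms, so the transition state has a ring of three atoms.

Now the reasoning from the structures alone. The forecaster reasoned that cancelling two opposite charges in one move should release a lot of energy. It inferred that the transition state should therefore come early on the path. The forecaster argued that the linear alkynyl carbon should migrate readily, and that its perpendicular pi system could take up partial bonds on both sides. The forecaster thought the lone pair appearing on N7 would be stabilised by conjugation with the neighbouring imine. It assumed that the unstabilised carbanion at C9 would need hardly any distortion to start bonding. From all this the forecaster expected a low barrier. For the geometry it expected a forming bond that would still be long, and it expected a breaking bond that would be stretched somewhat beyond its normal length.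

So where does the saddle point lie? The optimised structure has lengths of 2.04 Å for C9-C6 and 1.39 Å for N7-C6 at the transition state. For the bond to nitrogen we set beside this N7-C6 measuring 1.39 Å at the reactant end of the path. For the new bond we note C9-C6 measuring 1.47 Å at the product end of the path.

Lengths are one measure; we also want to know how the electrons have moved. A word on definitions: charges are IAO charges and bond orders are Wiberg bond orders in the IAO basis, at B3LYP-D3(BJ)/def2-SVP. The calculation gives C9-C6 with a bond order of 0.31 at the transition state and N7-C6 with a bond order of 0.99. In terms of progress, C9-C6 stands at 29% of its change in bond order, and N7-C6 stands at 5% of its change in bond order. As for the sequence, along the path C9-C6 changes before N7-C6, and the path runs in two stages through a single transition state, with no minimum between them. On the carbanion the calculation finds C9 with a charge of -0.62 e at the reactant end of the path and then C9 with a charge of -0.50 e at the transition state.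

Now we need energies, and one convention for them: what follows is electronic energy at ωB97M-V/def2-TZVP on geometries from B3LYP-D3(BJ)/def2-SVP in the gas phase wherever nothing else is named, with each barrier counted from the minimum at the reactant end of the path. For the climb the calculation gives a barrier of 11.0 kcal/mol in electronic energy above the minimum at the reactant end of the path at ωB97M-V/def2-TZVP//B3LYP-D3(BJ)/def2-SVP in the gas phase. How much depends on the functional? Here on this one geometry the barrier in electronic energy above the minimum at the reactant end of the path in the gas phase comes to 7.9 kcal/mol at B3LYP-D3(BJ)/def2-SVP, 11.3 kcal/mol at M06-2X/def2-TZVP and 11.0 kcal/mol at ωB97M-V/def2-TZVP. For the whole step the calculation gives a reaction energy of -88.7 kcal/mol in electronic energy between the minima at the two ends of the path at ωB97M-V/def2-TZVP//B3LYP-D3(BJ)/def2-SVP in the gas phase.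

We go through the guesses one at a time. On the location of the saddle point, the blind forecast that the transition state would be early holds: this is an early transition state. On the height, the blind forecast of 15.0 kcal/mol for the barrier in electronic energy above the minimum at the reactant end of the path at ωB97M-V/def2-TZVP//B3LYP-D3(BJ)/def2-SVP in the gas phase came out 4.0 kcal/mol too high. On the new bond, the blind forecast of 2.05 Å for C9-C6 at the transition state came out 0.01 Å too long, which counts as a hit. On the bond to nitrogen, the forecast of 1.75 Å for N7-C6 came out 0.36 Å too long.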